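`Cl[C:4]1=[CH:7][C@@H:5]2[CH:11]=[CH:2][C@H:6]1[CH2:1][CH2:8]2`

A: Start with what sits where in the drawing. The chlorine stands on C4, and C4 carries a double bond to C7. C4 is bonded to the bridgehead C6, and C7 is bonded to the other bridgehead, C5.

B: What else joins the two bridgeheads?

A: Two more bridges of two carbons each. One is the unsaturated pair C11 and C2, with C11 on C5 and C2 on C6, and a double bond between them. The other is the saturated pair C8 and C1, with C8 on C5 and C1 on C6. Each of these two carbons carries two hydrogens, and each bridgehead carries one. Any two of the three bridges, with the bridgeheads, close a six-membered ring. The chlorine is the only substituent.

B: Write the step down.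

A: The step as drawn is `Cl[C:4]1=[CH:7][C@@H:5]2[CH:11]=[CH:2][C@H:6]1[CH2:1][CH2:8]2>>Cl[c:4]1[cH:7][cH:5][cH:11][cH:2][cH:6]1.[CH2:1]=[CH2:8]`. As drawn, from left to right, this step is a retro-Diels-Alder loss of an alkene from a bicyclooctadiene to an arene.

B: Which bonds must go?

A: C5-C8 and C6-C1 break. That frees C1 and C8 as ethylene, so C1-C8 rises to a double bond. The six carbons C4, C7, C5, C11, C2 and C6 stay behind as one ring, chlorobenzene, with the chlorine on C4.

B: What would one expect from the drawing alone?

A: The forecaster reasoned that the new arene ring would be a very large driving force. It concluded that the transition state should come early.

B: And the timing of the two bonds?

A: The forecaster assumed one concerted event through one transition state. The forecaster argued that neither a diradical nor a zwitterion would compete. The forecaster reasoned that the chlorine beside C6 would make C6-C1 lengthen ahead of C5-C8.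

B: And the height of the barrier?

A: The forecaster reasoned that two carbon-carbon sigma bonds breaking at once would be repaid only in part by the new ring at the transition state. It expected the chlorine to change the height only marginally.

B: Now the calculation. What are its terms?

A: Barriers are counted from the minimum at the reactant end of the path; unless something else is named they are given in electronic energy, in the gas phase, at B3LYP-D3(BJ)/def2-SVP. The bond orders are of Wiberg's kind, in the IAO basis.

B: Then take a point on the climb and watch the two bonds that break. What do C5-C8 and C6-C1 look like there?

A: 27% into the stretch of the path in which the bonds change, the electronic energy at B3LYP-D3(BJ)/def2-SVP in the gas phase stands at 24.4 kcal/mol above the minimum at the reactant end of the path; C5-C8 is 1.96 Å long (bond order 0.69), C6-C1 is 1.92 Å long (0.71).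

B: How high is the saddle point itself?

A: The saddle point gives a barrier in electronic energy above the minimum at the reactant end of the path at B3LYP-D3(BJ)/def2-SVP in the gas phase that comes to 29.3 kcal/mol. Beside it stands a barrier in electronic energy above the minimum at the reactant end of the path at ωB97M-V/def2-TZVP//B3LYP-D3(BJ)/def2-SVP in the gas phase that comes to 35.6 kcal/mol. On the height, the blind forecast of 40.0 kcal/mol for the barrier in electronic energy above the minimum at the reactant end of the path at B3LYP-D3(BJ)/def2-SVP in the gas phase was 10.7 kcal/mol too high.

B: Where does that saddle point lie on the path?

A: The transition state lies at 44% of the stretch of the path in which the bonds change. The blind forecast that the transition state would be early does not hold: judged by how far the bond changes have come, the transition state is central.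

B: Do the two bonds go one after the other, or at once?

A: C5-C8 is half changed at 43% of the stretch of the path in which the bonds change, and C6-C1 is half changed at 44% of that stretch. At the transition state, C5-C8 and C6-C1 are about equally far along. As for the sequence, the blind forecast that C6-C1 would change before C5-C8 along the path does not hold: along the path C5-C8 and C6-C1 change together.

B: How many stages does the path have?

A: The forecast that the path would run in one stage holds: the path has a single stage.

B: Past the saddle point, look at the same two bonds again. What is left of them?

A: 77% into the stretch of the path in which the bonds change, the electronic energy at B3LYP-D3(BJ)/def2-SVP in the gas phase stands at 17.5 kcal/mol above the minimum at the reactant end of the path; C5-C8 is 2.43 Å long (bond order 0.12), C6-C1 is 2.41 Å long (0.13). At 77% of that stretch the path is not yet at its end: the energy there lies 24.3 kcal/mol above the minimum at the product end of the path. The step has a reaction energy in electronic energy between the minima at the two ends of the path at B3LYP-D3(BJ)/def2-SVP in the gas phase that comes to -6.8 kcal/mol.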